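`C1CC[S:2]CC1.CO[CH2:5][Br:9]`

S2 has two ring methylene groups on it, one on each side. The ring is saturated and has six atoms, with one sulfur among them. C5 carries a methoxy group, two hydrogens and Br9. As drawn, the step is `C1CC[S:2]CC1.CO[CH2:5][Br:9]>>CO[CH2:5][S+:2]1CCCCC1.[Br-:9]`. Reading the arrow: S2-C5 forms and C5-Br9 breaks. S2 ends with a positive formal charge, Br9 leaves as bromide, and the methoxy group stays on C5 on both sides of the arrow. The step drawn here, read from left to right, is a bimolecular alkylation of a sulfide by an alkyl halide to a sulfonium salt.

From the structures the forecaster reasoned that S2 would attack C5 from the side opposite Br9. The forecaster reasoned that the oxygen lone pair next to C5 would stabilise positive charge developing on that carbon. It pictured C5 as flattened and rather electron poor at the transition state, with S2 still comparatively far away. The forecaster concluded that C5-Br9 would change earlier along the path than S2-C5. The forecaster thought that the oxygen and the good leaving group should keep the barrier down. It judged the ring sulfide a soft nucleophile of moderate strength. The forecaster thought the medium should help the charge separation toward the two ions. The forecaster reasoned that charge separation would be incomplete at the transition state and that the transition state would be central. The forecaster pictured one smooth run from the single transition state to the ion pair, so the path should run in one stage.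

Now the path itself, from the reactant end, with S2, C5 and Br9 in view. For these notes, energies are given in electronic energy at B3LYP-D3(BJ)/ma-def2-SVP (with p functions on hydrogen) in a conductor-like polarizable continuum model of acetonitrile, unless something else is named, and a barrier is counted from the complex of the two partners; the geometries were optimised in that medium too. Also, by bond order is meant the Wiberg bond order in the IAO basis. Take S2-C5 and C5-Br9 here: 3% into the stretch of the path in which the bonds change, the electronic energy at B3LYP-D3(BJ)/ma-def2-SVP (with p functions on hydrogen) in a conductor-like polarizable continuum model of acetonitrile stands at 3.0 kcal/mol above the complex of the two partners; S2-C5 is 3.23 Å long (bond order 0.03), C5-Br9 is 2.20 Å long (0.73).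

Where does the transition state lie? The transition state comes at 45% of the stretch of the path in which the bonds change. The blind forecast that the transition state would be central holds: judged by how far the bond changes have come at the transition state, 46% on average (under 40% early, over 60% late), the transition state is central; the per cent of the stretch says where it lies on the way, which is another measure.

How high is the barrier? The calculation gives a barrier in electronic energy above the complex of the two partners at ωB97M-V/def2-TZVP//B3LYP-D3(BJ)/ma-def2-SVP (with p functions on hydrogen) in a conductor-like polarizable continuum model of acetonitrile that comes to 10.8 kcal/mol. The path's own barrier is a barrier in electronic energy above the complex of the two partners at B3LYP-D3(BJ)/ma-def2-SVP (with p functions on hydrogen) in a conductor-like polarizable continuum model of acetonitrile that comes to 6.8 kcal/mol. The blind forecast of 12.0 kcal/mol for the barrier in electronic energy above the complex of the two partners at B3LYP-D3(BJ)/ma-def2-SVP (with p functions on hydrogen) in a conductor-like polarizable continuum model of acetonitrile came out 5.2 kcal/mol too high.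

On the sequence of C5-Br9 and S2-C5, the blind forecast that C5-Br9 would change before S2-C5 along the path has the numbers leaning in its favour: the bond orders put C5-Br9 ahead, though the lead is not wide enough on every measure for a firm call. The forecast that the path would run in one stage holds: along the path the bonds change in one stage.

Now S2-C5 and C5-Br9 once more: 76% into the stretch of the path in which the bonds change, the electronic energy at B3LYP-D3(BJ)/ma-def2-SVP (with p functions on hydrogen) in a conductor-like polarizable continuum model of acetonitrile stands at 4.3 kcal/mol above the complex of the two partners; S2-C5 is 2.33 Å long (bond order 0.55), C5-Br9 is 3.09 Å long (0.08). At 76% of that stretch the path is not yet at its end: the energy there lies 10.6 kcal/mol above the minimum at the product end of the path. The step comes out with a reaction energy in electronic energy between the minima at the two ends of the path at B3LYP-D3(BJ)/ma-def2-SVP (with p functions on hydrogen) in a conductor-like polarizable continuum model of acetonitrile that comes to -6.3 kcal/mol.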